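`COC(=O)[c:3]1oc(=O)[cH:1][cH:7][cH:6]1.CO[C:2]#[CH:8]`

C3 of `COC(=O)[c:3]1oc(=O)[cH:1][cH:7][cH:6]1` carries an ester group and is bonded to the ring oxygen, while C1 is bonded to the ring carbonyl carbon. In `CO[C:2]#[CH:8]`, C2 carries a methoxy group and C8 carries a hydrogen. The step as drawn is `COC(=O)[c:3]1oc(=O)[cH:1][cH:7][cH:6]1.CO[C:2]#[CH:8]>>COC(=O)[C@@:3]12OC(=O)[C@@H:1]([CH:7]=[CH:6]1)[C:2](OC)=[CH:8]2`.

As drawn, from left to right, this step is a Diels-Alder reaction of a 2-pyrone with an alkyne.

C1-C2 and C3-C8 are the two bonds that form. C7-C6 rises to a double bond, C1-C7 and C6-C3 each drop to a single bond, and C2-C8 drops from a triple to a double bond.

What should happen, judging from the structures alone? The forecaster reasoned that the pyrone would be an electron-poor partner because of the ester group on C3 and the carbonyl group bonded to C1. It reasoned that the methoxy group on C2 would push electron density onto C8. The forecaster concluded that the main interaction should run between C3 and C8. It expected C3-C8 to change before C1-C2. The forecaster expected a path in one stage with no intermediate, because the methoxy group would be too moderate a donor to trap a zwitterion. It expected the sluggishness of an alkyne to raise the barrier and the groups on both partners to lower it. The forecaster judged that the transition state would be central because both forming bonds would still be long there.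

Now for the calculation. For all the energies that come next, barriers are counted from the complex of the two partners; unless something else is named they are given in electronic energy, in the gas phase, at B3LYP-D3(BJ)/def2-SVP. The bond orders are of Wiberg's kind, in the IAO basis.

How far apart do C1 and C2, and C3 and C8, stand near the start of the stretch?

At 1% of the stretch of the path in which the bonds change the electronic energy at B3LYP-D3(BJ)/def2-SVP in the gas phase is 18.4 kcal/mol above the complex of the two partners, with C1-C2 at 2.64 Å (bond order 0.05), C3-C8 at 2.59 Å (0.05).

Where does the transition state lie?

The transition state lies at 38% of the stretch of the path in which the bonds change. The blind forecast that the transition state would be central does not hold: the two forming bonds have made 31% of their change in bond order at the transition state, on average: by that measure (under 40% early, over 60% late) it is early; where it lies on the way, in per cent of the stretch, is another measure.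

How high is the barrier?

The calculation gives a 28.9 kcal/mol barrier in electronic energy above the complex of the two partners at ωB97M-V/def2-TZVP//B3LYP-D3(BJ)/def2-SVP in the gas phase. Beside it stands a 28.3 kcal/mol barrier in electronic energy above the complex of the two partners at B3LYP-D3(BJ)/def2-SVP in the gas phase. The blind forecast of 20.0 kcal/mol for the barrier in electronic energy above the complex of the two partners at B3LYP-D3(BJ)/def2-SVP in the gas phase lies 8.3 kcal/mol under the calculated value.

Do C3-C8 and C1-C2 change one after the other, or do they change as a pair?

The blind forecast that C3-C8 would change before C1-C2 along the path does not hold: along the path C3-C8 and C1-C2 change together. C3-C8 is half changed at 50% of the stretch of the path in which the bonds change, and C1-C2 is half changed at 51% of that stretch.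

As to the shape of the path, the blind forecast that the path would run in one stage holds: the path runs in one stage.

How do C1-C2 and C3-C8 stand on the far side of the transition state?

At 74% of the stretch of the path in which the bonds change the electronic energy at B3LYP-D3(BJ)/def2-SVP in the gas phase is 3.3 kcal/mol above the complex of the two partners, with C1-C2 at 1.84 Å (bond order 0.76), C3-C8 at 1.87 Å (0.78). At 74% of that stretch the path is not yet at its end: the energy there lies 37.3 kcal/mol above the minimum at the product end of the path. The step comes out at a -34.0 kcal/mol reaction energy in electronic energy between the minima at the two ends of the path at B3LYP-D3(BJ)/def2-SVP in the gas phase.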